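Start with the drawing and what sits on the reacting atoms: `CC(C)C[C:4]#[CH:1].C[S:8][OH:9]>>CC(C)C[C:4](=[CH2:1])[S@@:8](C)=[O:9]`. The alkyne carbon C1 is the terminal one and carries a single hydrogen. Its neighbour C4 carries a methylene, and that methylene leads on to a carbon with two methyl groups, the isobutyl chain. The partner is methanesulfenic acid: S8 carries a methyl group and is bonded to O9, and O9 carries H9. Two bonds form and one breaks. H9 leaves O9, where the O9-H9 bond breaks, and lands on C1, where C1-H9 forms; in the same step S8 attaches to C4 and C4-S8 forms. C1-C4 drops to a double bond. New in the product: C1 is a methylene end with two hydrogens, C4 bears S8 beside the isobutyl chain, and O9 is a doubly bonded oxygen on S8, now a sulfoxide sulfur.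

We have computed 38 reactions of this reaction's class ourselves and counted them into a card (a summary in numbers, counted over reactions of one class); as drawn, each of them is a syn addition of a sulfenic acid to an alkyne over five centres, giving the vinyl sulfoxide; these reactions all pair ethyne or a terminal alkyne with methanesulfenic acid or another sulfenic acid; in all they have 5 to 9 non-hydrogen atoms. From member to member of the card the group on the triple bond and the group on the sulfur of a sulfenic acid change. Energies are electronic energies at ωB97M-V/def2-TZVP//B3LYP-D3(BJ)/def2-SVP in the gas phase; a barrier counts from the separated molecules. On the card the middle eight tenths of the barriers run from 8.6 kcal/mol to 15.7 kcal/mol, around a median of 13.2 kcal/mol. The card's test on itself: each member is left out in turn and given the median of the others; the mean absolute error is 1.9 kcal/mol, and 61% of the estimates lie within two kcal/mol. Without this reaction in the count the card's median, its estimate, is 13.1 kcal/mol. The calculation on this reaction itself puts the barrier at 13.4 kcal/mol. Held against the range that eight in ten of the card's barriers fill, this barrier lies inside it. The estimate missed by 0.3 kcal/mol, too low; that is smaller than the card's mean error of 1.9 kcal/mol. At the saddle point, C1-H9 spans 1.43 Å to 1.59 Å over the card's middle eight tenths, is estimated at 1.46 Å and calculated at 1.44 Å; C4-S8 spans 2.32 Å to 2.42 Å over the card's middle eight tenths, is estimated at 2.38 Å and calculated at 2.39 Å; O9-H9 spans 1.08 Å to 1.17 Å over the card's middle eight tenths, is estimated at 1.15 Å and calculated at 1.17 Å.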